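Let us start with what the forecaster could see, and what not. It had the two drawn structures, the list of bonds that change, the method and the medium. It had no number from the calculation. On the board the reactant is `[H]/[N:4]=[N+:8](\[O-])[CH3:5]` and the product is `O=[N:8][NH:4][CH3:5]`. In the reactant the methyl carbon C5 sits on N8, the nitrogen that also carries the oxide oxygen and a formal positive charge. N8 is doubly bonded to N4, and N4 carries the hydrogen. In the product C5 sits on N4, the two nitrogens are drawn with a single bond between them, and N8 is doubly bonded to oxygen, with no formal charges left. So C5-N8 breaks and C5-N4 forms, and the methyl group moves from one nitrogen to its neighbour.

How did the forecast get from there to its guesses? The forecaster pictured the methyl carbon passing through a bridging arrangement, partly bonded to both nitrogens at once. The forecaster judged methyl a poor migrating group, since it was thought to offer no lone pair and no pi system to support the bridge. The forecaster reasoned that such a shift in a neutral closed-shell molecule should be costly. It reasoned that the oxide oxygen could help the methyl group to depart, and that the lone pair on N4 should be placed to receive it. Those two aids, in the forecaster's view, would keep the cost from being greater still. For the geometry, the forecaster expected both partial bonds to be stretched beyond a normal single bond. It expected the breaking bond to be a little shorter than the forming one. With the carbon pictured almost midway between the nitrogens, the forecaster guessed a central transition state.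

Now we turn to the calculation, and we begin with the geometry of the saddle point. The breaking bond starts as C5-N8 measuring 1.48 Å at the reactant end of the path. At the top of the path the optimised structure has C5-N8 measuring 1.94 Å at the transition state. For this bond, the forecast of 1.85 Å for C5-N8 came out 0.09 Å too short, which counts as a hit. The bond that forms is found as C5-N4 measuring 2.03 Å, on its way to C5-N4 measuring 1.44 Å at the product end of the path. The blind forecast of 1.95 Å for C5-N4 at the transition state came out 0.08 Å too short, which counts as a hit.

The next question is how far each bond has come in its bonding. A word on definitions: the charges are IAO charges and the bond orders are of Wiberg's kind, in the IAO basis, at B3LYP-D3(BJ)/def2-SVP. The saddle point shows a C5-N4 bond order of 0.40 at the transition state and a C5-N8 bond order of 0.40. In terms of progress, C5-N4 has covered 39% of the way to its product bond order, and C5-N8 has covered 58% of the way to its product bond order. We also note that on average the two forming and breaking bonds stand at 48% of their change in bond order. On where the saddle point lies along the path, the blind forecast that the transition state would be central holds: the saddle point is central.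

That leaves the height of the climb. Before we write an energy on the board, the convention: the level is ωB97M-V/def2-TZVP//B3LYP-D3(BJ)/def2-SVP in the gas phase and the energies are given in electronic energy, unless something else is named; a barrier is counted from the minimum at the reactant end of the path. The two ends of the path are separated by a reaction energy of -5.3 kcal/mol in electronic energy between the minima at the two ends of the path at ωB97M-V/def2-TZVP//B3LYP-D3(BJ)/def2-SVP in the gas phase. For the methyl shift itself the calculation gives a 67.0 kcal/mol barrier in electronic energy above the minimum at the reactant end of the path at ωB97M-V/def2-TZVP//B3LYP-D3(BJ)/def2-SVP in the gas phase. Set against that number, the blind forecast of 55.0 kcal/mol for the barrier in electronic energy above the minimum at the reactant end of the path at ωB97M-V/def2-TZVP//B3LYP-D3(BJ)/def2-SVP in the gas phase came out 12.0 kcal/mol too low.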